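`[CH:7]#[N+:6][NH-:9].CC(C)O[CH:3]=[CH2:4]`

The ring of reacting atoms at the saddle point has five members: C7, N6, N9, C3 and C4. They come from two molecules, in this reaction: `[CH:7]#[N+:6][NH-:9].CC(C)O[CH:3]=[CH2:4]>>CC(C)O[C@H:3]1[NH:9][N:6]=[CH:7][CH2:4]1`.

As drawn, from left to right, this step is a 1,3-dipolar cycloaddition of a nitrile imine to an alkene.

What is the first molecule? `[CH:7]#[N+:6][NH-:9]` is a chain of three heavy atoms that carries no substituent beyond its two hydrogens. C7 bears one hydrogen and is joined by a triple bond to N6. N6 bears the formal positive charge and is joined by a single bond to N9, which bears one hydrogen and the formal negative charge.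

What is its partner? `[CH2:4]=[CH:3]OC(C)C` is isopropyl vinyl ether, with a double bond between C3 and C4. C3 bears one hydrogen and the oxygen of the isopropoxy group. C4 is the methylene end and bears two hydrogens.

Which bonds form, and between which ends? Two bonds form. C7-C4 forms between the carbon end of the chain and the methylene end of the ether. N9-C3 forms between the nitrogen end of the chain and the carbon that bears the oxygen.

Which drawn bonds drop in order? C7-N6 drops to a double bond, and C4-C3 drops to a single bond.

What is new in the product? `CC(C)O[C@@H:3]1[CH2:4][CH:7]=[N:6][NH:9]1` has a five-membered ring of three carbons and two nitrogens, and both formal charges are gone. N9 keeps its hydrogen and now bears C3. N6 is neutral and bears the double bond to C7. C4 is a ring methylene, and C3 is a drawn stereocentre that holds the isopropoxy group, one hydrogen and N9.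

Counted from the separated molecules; in this class two molecules meet at the saddle point; all at B3LYP-D3(BJ)/def2-SVP in the gas phase, the geometries and harmonic frequencies too.

Vibrations keep half a quantum each even at absolute zero: the zero-point energy; its change on the way to the saddle point goes into the barrier.

The barrier goes from 3.7 kcal/mol in electronic energy to 4.7 kcal/mol with zero-point energy: by +1.0 kcal/mol.

Four in five of 176 counted reactions of the class show a correction from +0.8 kcal/mol to +1.6 kcal/mol, median +1.4 kcal/mol.

For a further reaction of the class: its electronic barrier plus 1.4 kcal/mol, margin 0.6 kcal/mol: enough in at least four of five counted reactions.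

Here: 5.1 kcal/mol by the sum, 4.7 kcal/mol by the calculation: 0.4 kcal/mol apart, inside the margin.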